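In the reaction as drawn, `FC(F)(F)[C:7]#[N+:9][O-:2].O=C1CCC[CH:5]=[C:6]1Cl>>O=C1CCC[C@@H:5]2[C:7](C(F)(F)F)=[N:9][O:2][C@:6]12Cl`, a trifluoromethyl group sits on C7 of one partner and a chlorine atom sits on C6 of the other. C7 is triply bonded to N9, which bears a formal positive charge, and N9 is singly bonded to O2, which bears a formal negative charge: these three atoms make up the nitrile oxide `[O-][N+]#CC(F)(F)F`. The other partner, `O=C1CCC[CH:5]=[C:6]1Cl`, is a six-membered ring holding a ketone. Its carbon-carbon double bond joins C5 and C6. C6 stands directly next to the ketone carbon, and C5, which carries one hydrogen, stands next to a ring methylene. Three methylene groups complete the ring.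

The drawn product, `O=C1CCC[C@@H:5]2[C:7](C(F)(F)F)=[N:9][O:2][C@:6]12Cl`, tells which ends meet. C7 is bonded to C5 in it and O2 is bonded to C6, so two new bonds form, C7-C5 and O2-C6, and the oxygen arrives on the carbon that carries the chlorine. In the same step the C7-N9 triple bond drops to a double bond and C5-C6 drops to a single bond. C6 then carries four groups other than hydrogen: the chlorine, O2, the ketone carbon and C5, while C5 keeps its hydrogen. Both are stereocentres as drawn, and the formal charges on N9 and O2 are absent from the product. The trifluoromethyl group stays on C7, now doubly bonded to N9. At the transition state the reacting atoms form a ring of five atoms: C7, C5, C6, O2 and N9.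

No structure was relaxed in a solvent: each number there rests on single points at the gas-phase geometries and is set against the gas phase; energies are electronic, at B3LYP-D3(BJ)/def2-SVP, the barrier counted from the complex of the two partners; 0.5 kcal/mol or less counts as about the same. The calculation finds a barrier of 14.3 kcal/mol in the gas phase for this addition. In acetonitrile the conductor-like model raises the barrier by 0.2 kcal/mol and SMD raises it by 0.4 kcal/mol: both count as about the same as in the gas phase. In toluene the conductor-like model raises the barrier by 0.1 kcal/mol and SMD raises it by 0.7 kcal/mol: the first counts as about the same as in the gas phase. Acetonitrile and toluene leave the barrier about where the other does, 0.1 kcal/mol apart, both in the conductor-like model. Charges are IAO charges. The labelled atoms are C7, N9 and O2 of the nitrile oxide and C5 and C6 of the ring, and at them C7-C5 and O2-C6 form, C7-N9 drops to a double bond and C5-C6 drops to a single bond. The labelled atoms bear 0.18 e less charge, whatever its sign, at the transition state than at the reactant end of the path. Take 100 steps computed alike whose labelled atoms bear over 0.10 e less charge, signs aside, at the transition state: acetonitrile in the conductor-like model lowers the barrier in 31 of them, leaves it about the same in 36 and raises it in 33; this step is among the 36 with about the same barrier; in SMD acetonitrile leaves this step's barrier about the same.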